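`Nc1c[n:1][cH:2]o1`

Notes to self on the proton shift in the aminooxazole. C2-H2 breaks and N1-H2 forms; these are the only bonds on the list of changes. The whole reaction with labels is `Nc1c[n:1][cH:2]o1>>Nc1c[nH:1][c-:2][o+]1`.

Reading the drawn structures: the reactant `Nc1c[n:1][cH:2]o1` is a five-membered ring holding one oxygen and one nitrogen, with an amino group on the ring carbon next to the oxygen. C2 is the ring carbon between N1 and the oxygen, and it carries H2. N1 and C2 are direct neighbours, so H2 only moves to the adjacent atom. In the product `Nc1c[nH:1][c-:2][o+]1` the nitrogen N1 bears the former H2, C2 is drawn with a negative formal charge and the ring oxygen with a positive one. The amino group and the ring skeleton are drawn the same on both sides.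

Questions to keep in mind. How high is the barrier for moving H2 from C2 to N1? How much energy separates the two minima? And how far does the barrier differ when other levels are put on the same structures?

Convention for everything below: barriers are counted from the minimum at the reactant end of the path; unless something else is named they are given in electronic energy, in the gas phase, at B3LYP-D3(BJ)/def2-SVP. The saddle point and both minima were optimised at B3LYP-D3(BJ)/def2-SVP, and every other level is a single point on those structures.

At the geometry's own level the calculation finds a 70.5 kcal/mol barrier in electronic energy above the minimum at the reactant end of the path at B3LYP-D3(BJ)/def2-SVP in the gas phase. The product end of the path comes with a reaction energy in electronic energy between the minima at the two ends of the path at B3LYP-D3(BJ)/def2-SVP in the gas phase that comes to 29.9 kcal/mol.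

Next, the same level with the dispersion term taken off. For the H2 transfer this gives a 70.7 kcal/mol barrier in electronic energy above the minimum at the reactant end of the path at B3LYP/def2-SVP//B3LYP-D3(BJ)/def2-SVP in the gas phase, and alongside it a reaction energy in electronic energy between the minima at the two ends of the path at B3LYP/def2-SVP//B3LYP-D3(BJ)/def2-SVP in the gas phase that comes to 30.1 kcal/mol. On what the term does here: at B3LYP-D3(BJ)/def2-SVP, in electronic energy, the D3(BJ) dispersion term moves the barrier, counted from the minimum at the reactant end of the path, by 0.2 kcal/mol, which counts as about the same.

Then the remaining level. Here the computed values are a 69.6 kcal/mol barrier in electronic energy above the minimum at the reactant end of the path at M06-2X/def2-TZVP//B3LYP-D3(BJ)/def2-SVP in the gas phase and a reaction energy in electronic energy between the minima at the two ends of the path at M06-2X/def2-TZVP//B3LYP-D3(BJ)/def2-SVP in the gas phase that comes to 29.0 kcal/mol. As for the shift against the geometry's own level, going from B3LYP-D3(BJ)/def2-SVP to M06-2X/def2-TZVP//B3LYP-D3(BJ)/def2-SVP, in electronic energy in the gas phase, moves the barrier, counted from the minimum at the reactant end of the path, by 0.9 kcal/mol, which counts as about the same.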